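The oxazol-2-yl member: `C[C@H:1](c1ncco1)[OH:6].C1CC[C:9](=[O:5])C1>>C[C:1](c1ncco1)=[O:6].C1CC[CH:9]([OH:5])C1`

The 3-furyl member: `C[C@@H:1](c1ccoc1)[OH:6].C1CC[C:9](=[O:5])C1>>C[C:1](c1ccoc1)=[O:6].C1CC[CH:9]([OH:5])C1`

One class holds both reactions shown: taken from left to right as drawn, either one is an uncatalysed transfer of two hydrogens from an alcohol to a carbonyl group.

What stays the same in both: cyclopentanone stands on the left-hand side, cyclopentanol on the right-hand side, and the atoms whose bonds change carry the same labels. Beside cyclopentanone stands a secondary alcohol, where C1 holds a methyl group, the ring group, H1 and O6, with H6 on O6. Beside cyclopentanol stands a methyl ketone, where C1 holds the methyl group, the ring group and O6. In cyclopentanol, C9 carries the former H1 and O5 carries the former H6. New on the right-hand side, in both reactions: H1-C9 and H6-O5. Gone from the left-hand side: H1-C1 and O6-H6. C1-O6 rises to a double bond, and C9-O5 drops to a single bond. The one group that is changed is the ring on C1. In the oxazol-2-yl member it is an oxazole ring, bound through the carbon between its ring oxygen and ring nitrogen. In the 3-furyl member it is a furan ring, bound through a carbon with no bond to the ring oxygen. On both sides of each reaction, that ring sits directly on C1, an atom whose bonds change.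

Reaction energies are ranked with their signs, the more negative being the lower, and not ranked at 1.0 kcal/mol or less apart; structures are not part of the comparison: reactants and products are those optimised at B3LYP-D3(BJ)/def2-SVP for both levels; neither the kind of energy nor the medium changes: each number is an electronic reaction energy in the gas phase; for both members the reaction energy is taken between the separate, relaxed molecules of the two sides, right-hand side less left-hand side.

At B3LYP-D3(BJ)/def2-SVP the oxazol-2-yl member shows a reaction energy of 4.4 kcal/mol, the 3-furyl member one of -0.4 kcal/mol, so that the 3-furyl member lies 4.8 kcal/mol lower.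

Taken at B3LYP-D3(BJ)/def2-TZVP, the reaction energy is 4.7 kcal/mol in the oxazol-2-yl member's case and -0.2 kcal/mol in the 3-furyl member's: a difference of 4.9 kcal/mol, and the 3-furyl member lies lower.

The difference, the 3-furyl member's reaction energy less the oxazol-2-yl member's, is what a formal exchange would cost or give: the 3-furyl member's reaction forwards together with the oxazol-2-yl member's backwards.

Putting B3LYP-D3(BJ)/def2-TZVP in place of B3LYP-D3(BJ)/def2-SVP shifts the oxazol-2-yl member's reaction energy by +0.3 kcal/mol and the 3-furyl member's by +0.2 kcal/mol; the difference between the two changes by 0.1 kcal/mol, from -4.8 kcal/mol to -4.9 kcal/mol.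

Within the class (249 counted pairs from 225 reactions), by size, reaction energies shift by 1.0 kcal/mol in the median and differences change by 0.4 kcal/mol; eight in ten differences change by no more than 0.8 kcal/mol; ranking is possible at B3LYP-D3(BJ)/def2-SVP for 157 pairs: at B3LYP-D3(BJ)/def2-TZVP the ranking comes out the same in 146, opposite in none, too close to call in 11; this pair is part of that count.

For a pair of the class that was not counted, carry the difference at B3LYP-D3(BJ)/def2-SVP over unchanged; eight times out of ten the difference at B3LYP-D3(BJ)/def2-TZVP lies within 0.8 kcal/mol of that; the lower member stays the lower in 146 of 157 pairs that can be ranked; one reaction energy alone shifts by 1.0 kcal/mol in the median, at least double the 0.4 kcal/mol of a difference; agreement between the two settings is counted; the accuracy of either level is a separate matter.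

Held against that rule, this pair's difference changes by 0.1 kcal/mol, within the rule's 0.8 kcal/mol; the 3-furyl member stays the lower member, at B3LYP-D3(BJ)/def2-SVP and at B3LYP-D3(BJ)/def2-TZVP.

How often such an estimate holds was counted on some computed cases of the class; for further cases it may hold less often.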